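In `CC(C)/[CH:6]=[CH:5]/[N+](=O)[O-]` the double bond joins C6, which carries the isopropyl group, to C5, which carries the nitro group. In `[CH2:1]=[N+:8]=[N-:4]` the methylene carbon C1 bears two hydrogens and is bonded to the central nitrogen N8, and N8 is bonded to the terminal nitrogen N4. As drawn, from left to right, this step is a 1,3-dipolar cycloaddition of a diazo compound to an alkene. The new bonds are C1-C6 and N4-C5. C6-C5 drops to a single bond, and C1-N8 drops to a single bond. The product `CC(C)[C@@H:6]1[CH2:1][N:8]=[N:4][C@H:5]1[N+](=O)[O-]` holds a five-membered ring of C1, N8, N4, C5 and C6, with the isopropyl group still on C6 and the nitro group still on C5.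

The saddle point, where the reacting atoms form a ring of five atoms, and the minima on both sides were optimised at B3LYP-D3(BJ)/def2-SVP. Every other level here is a single-point energy on those structures. How high is the barrier at the geometry's own level, what do the other levels give for this saddle point, and how far apart do the numbers lie? The level is B3LYP-D3(BJ)/def2-SVP in the gas phase and the energies are given in electronic energy, unless something else is named; a barrier is counted from the separated molecules. For the saddle point as optimised, the calculation finds a barrier in electronic energy above the separated molecules at B3LYP-D3(BJ)/def2-SVP in the gas phase that comes to 6.5 kcal/mol. The next single point yields a barrier in electronic energy above the separated molecules at B3LYP-D3(BJ)/def2-TZVP//B3LYP-D3(BJ)/def2-SVP in the gas phase that comes to 8.8 kcal/mol. A further level in the series supplies a barrier in electronic energy above the separated molecules at M06-2X/6-31G(d)//B3LYP-D3(BJ)/def2-SVP in the gas phase that comes to 6.7 kcal/mol. Beside it stands a barrier in electronic energy above the separated molecules at M06-2X/def2-TZVP//B3LYP-D3(BJ)/def2-SVP in the gas phase that comes to 10.5 kcal/mol. Another of the remaining levels contributes a barrier in electronic energy above the separated molecules at PBE0-D3(BJ)/def2-TZVP//B3LYP-D3(BJ)/def2-SVP in the gas phase that comes to 7.4 kcal/mol. The series closes with a barrier in electronic energy above the separated molecules at ωB97X-D/def2-SVP//B3LYP-D3(BJ)/def2-SVP in the gas phase that comes to 9.1 kcal/mol.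

What energy lies between the two sides of the step? The six levels, taken in the same order, each assign it a value. The geometry's own level gives a -30.6 kcal/mol reaction energy in electronic energy between the separate, relaxed molecules of the two sides at B3LYP-D3(BJ)/def2-SVP in the gas phase. Next comes a -25.9 kcal/mol reaction energy in electronic energy between the separate, relaxed molecules of the two sides at B3LYP-D3(BJ)/def2-TZVP//B3LYP-D3(BJ)/def2-SVP in the gas phase. The third level in the series gives a -39.7 kcal/mol reaction energy in electronic energy between the separate, relaxed molecules of the two sides at M06-2X/6-31G(d)//B3LYP-D3(BJ)/def2-SVP in the gas phase. The fourth gives a -32.3 kcal/mol reaction energy in electronic energy between the separate, relaxed molecules of the two sides at M06-2X/def2-TZVP//B3LYP-D3(BJ)/def2-SVP in the gas phase. Then stands a -35.8 kcal/mol reaction energy in electronic energy between the separate, relaxed molecules of the two sides at PBE0-D3(BJ)/def2-TZVP//B3LYP-D3(BJ)/def2-SVP in the gas phase. The series ends with a -37.9 kcal/mol reaction energy in electronic energy between the separate, relaxed molecules of the two sides at ωB97X-D/def2-SVP//B3LYP-D3(BJ)/def2-SVP in the gas phase.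

How far does each single-point barrier lie from that of the geometry's own level? Taking the levels in the same order once again, going from B3LYP-D3(BJ)/def2-SVP to B3LYP-D3(BJ)/def2-TZVP//B3LYP-D3(BJ)/def2-SVP, in electronic energy in the gas phase, raises the barrier, counted from the separated molecules, by 2.3 kcal/mol. For the next comparison, going from B3LYP-D3(BJ)/def2-SVP to M06-2X/6-31G(d)//B3LYP-D3(BJ)/def2-SVP, in electronic energy in the gas phase, moves the barrier, counted from the separated molecules, by 0.2 kcal/mol, which counts as about the same. In the third case, going from B3LYP-D3(BJ)/def2-SVP to M06-2X/def2-TZVP//B3LYP-D3(BJ)/def2-SVP, in electronic energy in the gas phase, raises the barrier, counted from the separated molecules, by 3.9 kcal/mol. In the fourth case, going from B3LYP-D3(BJ)/def2-SVP to PBE0-D3(BJ)/def2-TZVP//B3LYP-D3(BJ)/def2-SVP, in electronic energy in the gas phase, moves the barrier, counted from the separated molecules, by 0.9 kcal/mol, which counts as about the same. For the last level of the series, going from B3LYP-D3(BJ)/def2-SVP to ωB97X-D/def2-SVP//B3LYP-D3(BJ)/def2-SVP, in electronic energy in the gas phase, raises the barrier, counted from the separated molecules, by 2.6 kcal/mol.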